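Read the two ketones as drawn. The hydrogen member is `C[CH2:8][CH2:6][C:7](=O)CN` and the methyl member is `C[CH:8](C)[CH2:6][C:7](=O)CN`. Both carry the aminomethyl group on the carbonyl carbon C7, and in both C6 is a methylene group between C7 and C8. In each, H8 sits on C8 in the reactant and on C7 in the product. C7-H8 forms, C8-H8 breaks, C6-C7 breaks, and C6-C8 rises to a double bond. The products are an aminoaldehyde, `NC[CH:7]=O`, and an alkene, `[CH2:6]=[CH:8]C` or `[CH2:6]=[C:8](C)C`. The four reacting atoms H8, C8, C6 and C7 make a ring of four at the saddle point.

The one change sits directly on a reacting atom. C8 bears a methyl group and a hydrogen besides H8 in the hydrogen member, and two methyl groups besides H8 in the methyl member.

The forecaster reasoned that a hydrogen on a tertiary carbon should come away more readily than one on a secondary carbon. It reasoned that the alkyl groups would help C8 carry the electron deficiency expected to build up there at the saddle point. The forecaster thought the alkene would have much of its double-bond character at the saddle point, so that the extra substituent on the double bond should pay off there too. It expected the added methyl group to cost something in the tight four-membered arrangement, but it judged that the electronic help would outweigh this. The methyl member should therefore have the lower barrier, with a gap that the forecaster expected to be blunted by the tight ring.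

A word on conventions: unless something else is named, an energy here is an electronic energy at B3LYP-D3/TZVP in the gas phase, and a barrier is counted from the reactant as the data set optimised it on its own. The energies are the RGD1 data set's own, at B3LYP-D3/TZVP; the set assigned each saddle point to its reaction with a trained classifier and reports no path followed from any of them at a DFT level; bond orders and charges are ours, at B3LYP-D3(BJ)/def2-SVP on the data set's geometries.

On which barrier stands where: the blind forecast that the methyl member would have the lower barrier holds: the barrier in electronic energy at B3LYP-D3/TZVP in the gas phase (above the reactant as the data set optimised it on its own) for the hydrogen member, 75.7 kcal/mol, is higher than that for the methyl member, 71.0 kcal/mol. The calculation gives the difference directly: the barrier in electronic energy at B3LYP-D3/TZVP in the gas phase (above the reactant as the data set optimised it on its own) of the methyl member lies 4.7 kcal/mol below that of the hydrogen member. On the size of the gap: the blind forecast of 2.5 kcal/mol for the gap by which the methyl member would lie below the other, both barriers taken in electronic energy at B3LYP-D3/TZVP in the gas phase (above the reactant as the data set optimised it on its own), came out 2.2 kcal/mol too small.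

Now the two saddle points side by side. For what comes next, the bond orders are of Wiberg's kind, in the IAO basis and the charges are IAO charges, at B3LYP-D3(BJ)/def2-SVP on the data set's geometries. The changed group is on C8, and the bond to ask about next is C8-H8. In the calculation, at the transition state of the hydrogen member, C6-C7 is less advanced than C8-H8, and C8-H8 is further along than C6-C7 at the transition state of the methyl member. The bond that takes up the same hydrogen is C7-H8. Here C7-H8 is further along than C6-C7 at the transition state of the hydrogen member, and at the transition state of the methyl member, C7-H8 is further along than C6-C7. On the position of the saddle point, the calculation finds that the transition state is central in both members. Set against each other, the two members are about the same in the share of its change in bond order that C7-H8 has made, the share of its change in bond order that C8-H8 has made, the share of its change in bond order that C6-C7 has made, the charge on H8, the charge on C6 and the charge on C7, all at the transition state.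

That leaves C8 itself, the atom that carries the change. According to the calculation, the charge on C8 at the transition state of the hydrogen member, 0.01 e, is more negative than that at the transition state of the methyl member, 0.17 e.

The product sides come next, an aldehyde and an alkene in each case. The calculation finds that the reaction energy in electronic energy at B3LYP-D3/TZVP in the gas phase (between the molecules of the two sides, each as the data set optimised it on its own) for the methyl member, 25.8 kcal/mol, is lower than that for the hydrogen member, 28.0 kcal/mol.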